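Take the drawing first, as I would before ordering anything. One partner is `COC(=O)C[N+:7](=[CH2:1])[O-:2]`: C1 is a plain methylene end, O2 carries the negative charge, and N7 between them bears the side chain with the ester group. The other partner is `Fc1ccccc1[C:8]#[CH:4]`: C4 is the alkyne end with its hydrogen, and C8 carries a 2-fluorophenyl ring. The second reaction replaces that ring with pentafluorophenyl, as in `Fc1c(F)c(F)c([C:8]#[CH:4])c(F)c1F`, and the rest of the drawing stays as it is. Written out for the 2-fluorophenyl member, the reaction is `COC(=O)C[N+:7](=[CH2:1])[O-:2].Fc1ccccc1[C:8]#[CH:4]>>COC(=O)C[N:7]1[CH2:1][C:8](c2ccccc2F)=[CH:4][O:2]1`. Two bonds form, C1-C8 and O2-C4, and the product holds a ring of five atoms: N7, C1, C8, C4 and O2. The group that varies sits directly on C8, an atom that gains a bond, and C4, the atom that gains the other one, is its neighbour.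

Three things are worth asking about this swap. What does it do to the barrier? What happens to the two new bonds at the transition state? And where does each reaction end up?

Energies are given in electronic energy at ωB97M-V/def2-TZVP//B3LYP-D3(BJ)/def2-SVP in the gas phase and a barrier is counted from the separated molecules, unless something else is named. In the calculation, from the pentafluorophenyl member to the 2-fluorophenyl member the barrier in electronic energy above the separated molecules at ωB97M-V/def2-TZVP//B3LYP-D3(BJ)/def2-SVP in the gas phase goes up by 2.9 kcal/mol, from 8.2 kcal/mol to 11.1 kcal/mol.

Now the transition states, one bond at a time. The group stands on C8. The bond to ask about next is C1-C8, the one that joins C8 to the methylene end. How long is it in each member? C1-C8 at the transition state of the 2-fluorophenyl member, 2.27 Å, is shorter than that bond at the transition state of the pentafluorophenyl member, 2.32 Å. C4 is the neighbour of the carbon bearing the group, and O2-C4 is the new bond that closes there. How long is that one? O2-C4 at the transition state of the pentafluorophenyl member, 2.03 Å, is shorter than that bond at the transition state of the 2-fluorophenyl member, 2.08 Å.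

Lengths alone leave one thing open. The bond orders are of Wiberg's kind, in the IAO basis, at B3LYP-D3(BJ)/def2-SVP. How evenly do the two new bonds come in? The two members are about the same in the share of its change in bond order that C1-C8 has made and the share of its change in bond order that O2-C4 has made, all at the transition state. Member by member, O2-C4 and C1-C8 are about equally far along at the transition state of the pentafluorophenyl member, and C1-C8 and O2-C4 are about equally far along at the transition state of the 2-fluorophenyl member. Where along the path do these two structures stand? The transition state is early in both members.

Each reaction finishes at its own five-membered ring, carrying its own fluorinated ring on C8. Where does each one end in energy? The reaction energy in electronic energy between the separate, relaxed molecules of the two sides at ωB97M-V/def2-TZVP//B3LYP-D3(BJ)/def2-SVP in the gas phase for the pentafluorophenyl member, -56.4 kcal/mol, is lower than that for the 2-fluorophenyl member, -55.1 kcal/mol.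

And the barriers from the method that made the structures? The barrier in electronic energy above the separated molecules at B3LYP-D3(BJ)/def2-SVP in the gas phase for the 2-fluorophenyl member, 4.8 kcal/mol, is higher than that for the pentafluorophenyl member, 1.8 kcal/mol.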